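A: Start with `C[C:3]([CH3:10])=[C:6](C)[N-:9][N+:8]#[C:1]CC#N`. C1 carries a methylene group with a cyano group on it, and it is tied through N8 to N9. N9 is bonded to C6, which holds a methyl group and a double bond to C3. C3 holds two methyl groups, and one of them is C10, with H10 on it.

B: And where does H10 end up?

A: The step as drawn is `C[C:3]([CH3:10])=[C:6](C)[N-:9][N+:8]#[C:1]CC#N>>C[C:3](=[CH2:10])/[C:6](C)=[N:9]\[N:8]=[CH:1]\CC#N`. The H10-C1 bond forms and the H10-C10 bond breaks. C10-C3 rises to a double bond, C6-N9 rises to a double bond, C1-N8 drops from a triple to a double bond, and C3-C6 drops to a single bond. As drawn, from left to right, this step is a [1,6] shift of hydrogen from a methyl group, cis to the dipole on the far carbon of the vinyl group, to the nitrile carbon of an N-vinyl nitrile imine, giving an azine. This shift is one of two rival steps of this nitrile imine, and this calculation does not show it to beat the other, ring closure to a 4H-pyrazole.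

B: Where were the structures found, and how high is the saddle point there?

A: The saddle point and the minima on both sides were optimised at B3LYP-D3(BJ)/def2-SVP, and every further level is a single point on those structures. Energies are given in electronic energy at B3LYP-D3(BJ)/def2-SVP in the gas phase and a barrier is counted from the reactant at its lowest located minimum, unless something else is named. The calculation arrives at a barrier of 24.4 kcal/mol above the reactant at its lowest located minimum, in electronic energy at B3LYP-D3(BJ)/def2-SVP in the gas phase. The whole step comes out with a -20.8 kcal/mol reaction energy between the reactant and the product, each at its lowest located minimum, in electronic energy at B3LYP-D3(BJ)/def2-SVP in the gas phase.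

B: What does B3LYP-D3(BJ)/6-31G(d) give on those structures?

A: It gives a barrier of 23.8 kcal/mol above the reactant at its lowest located minimum, in electronic energy at B3LYP-D3(BJ)/6-31G(d)//B3LYP-D3(BJ)/def2-SVP in the gas phase. For the whole step there is a -22.4 kcal/mol reaction energy between the reactant and the product, each at its lowest located minimum, in electronic energy at B3LYP-D3(BJ)/6-31G(d)//B3LYP-D3(BJ)/def2-SVP in the gas phase. In electronic energy in the gas phase, the change from B3LYP-D3(BJ)/def2-SVP to B3LYP-D3(BJ)/6-31G(d)//B3LYP-D3(BJ)/def2-SVP moves the barrier, counted from the reactant at its lowest located minimum, by 0.6 kcal/mol: the two values count as about the same.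

B: And PBE0-D3(BJ)/def2-SVP?

A: That single point has a barrier of 23.4 kcal/mol above the reactant at its lowest located minimum, in electronic energy at PBE0-D3(BJ)/def2-SVP//B3LYP-D3(BJ)/def2-SVP in the gas phase. The whole step comes to a -20.3 kcal/mol reaction energy between the reactant and the product, each at its lowest located minimum, in electronic energy at PBE0-D3(BJ)/def2-SVP//B3LYP-D3(BJ)/def2-SVP in the gas phase. In electronic energy in the gas phase, the change from B3LYP-D3(BJ)/def2-SVP to PBE0-D3(BJ)/def2-SVP//B3LYP-D3(BJ)/def2-SVP moves the barrier, counted from the reactant at its lowest located minimum, by 1.0 kcal/mol: the two values count as about the same.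

B: Next, M06-2X/def2-TZVP?

A: Here the calculation has a barrier of 27.5 kcal/mol above the reactant at its lowest located minimum, in electronic energy at M06-2X/def2-TZVP//B3LYP-D3(BJ)/def2-SVP in the gas phase. Beside it stands a -25.3 kcal/mol reaction energy between the reactant and the product, each at its lowest located minimum, in electronic energy at M06-2X/def2-TZVP//B3LYP-D3(BJ)/def2-SVP in the gas phase. In electronic energy in the gas phase, the change from B3LYP-D3(BJ)/def2-SVP to M06-2X/def2-TZVP//B3LYP-D3(BJ)/def2-SVP raises the barrier, counted from the reactant at its lowest located minimum, by 3.1 kcal/mol.

B: What remains is ωB97X-D/def2-TZVP and ωB97M-V/def2-TZVP. What do they give?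

A: The first of these has a barrier of 25.7 kcal/mol above the reactant at its lowest located minimum, in electronic energy at ωB97X-D/def2-TZVP//B3LYP-D3(BJ)/def2-SVP in the gas phase. Its value for the whole step is a -25.9 kcal/mol reaction energy between the reactant and the product, each at its lowest located minimum, in electronic energy at ωB97X-D/def2-TZVP//B3LYP-D3(BJ)/def2-SVP in the gas phase. In electronic energy in the gas phase, the change from B3LYP-D3(BJ)/def2-SVP to ωB97X-D/def2-TZVP//B3LYP-D3(BJ)/def2-SVP raises the barrier, counted from the reactant at its lowest located minimum, by 1.3 kcal/mol. The second has a barrier of 25.9 kcal/mol above the reactant at its lowest located minimum, in electronic energy at ωB97M-V/def2-TZVP//B3LYP-D3(BJ)/def2-SVP in the gas phase. Its value for the whole step is a -28.8 kcal/mol reaction energy between the reactant and the product, each at its lowest located minimum, in electronic energy at ωB97M-V/def2-TZVP//B3LYP-D3(BJ)/def2-SVP in the gas phase. In electronic energy in the gas phase, the change from B3LYP-D3(BJ)/def2-SVP to ωB97M-V/def2-TZVP//B3LYP-D3(BJ)/def2-SVP raises the barrier, counted from the reactant at its lowest located minimum, by 1.5 kcal/mol.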